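The bonds to be made and broken are read from the labelled reaction `C/[N+:5]([CH2-:7])=[CH:1]/C#N.CC(=O)O[CH:3]=[CH2:8]>>CC(=O)O[C@@H:3]1[C@@H:1](C#N)[N:5](C)[CH2:7][CH2:8]1`. The step drawn here, read from left to right, is a 1,3-dipolar cycloaddition of an azomethine ylide to an alkene. Two molecules stand on the left. In the ylide, the nitrogen N5 has a formal positive charge and carries a methyl group; it is double-bonded to C1, which holds one hydrogen and the cyano group, and single-bonded to C7, a methylene end with a formal negative charge. The alkene is vinyl acetate: C3 bears one hydrogen and the acetoxy group, and C8 is a terminal methylene carbon. One molecule stands on the right, a pyrrolidine. Two new bonds form: C1-C3 joins the cyano-bearing carbon of the ylide to the acetoxy-bearing carbon of the alkene, and C7-C8 joins the two methylene carbons. C3-C8 drops to a single bond. The carbon-nitrogen double bond of the ylide is a single bond in the product, where no atom carries a formal charge. The five-membered ring contains C1, C3, C8, C7 and N5. C1 and C3 are stereocentres, each drawn with a defined configuration. All energies are electronic energies in the gas phase; the two levels differ in how the energy is computed, not in the structures: the geometries are those of B3LYP-D3(BJ)/def2-SVP; each reaction energy is taken between the separate, relaxed molecules of the two sides. From B3LYP/def2-SVP to B3LYP-D3(BJ)/def2-SVP this step's reaction energy goes from -49.7 kcal/mol to -57.1 kcal/mol: the reaction energy shifts by -7.4 kcal/mol. Over 449 counted steps of this class, the median shift is -8.0 kcal/mol and eight of ten fall between -9.3 kcal/mol and -6.5 kcal/mol; this step is among those counted and lies inside that span. For a further step in this class, take 8.0 kcal/mol off its reaction energy at B3LYP/def2-SVP to estimate the one at B3LYP-D3(BJ)/def2-SVP, with a margin of 1.5 kcal/mol, as far as that span reaches from the median; what the margin covers is the shift's spread among the counted steps, not the error of either level. On this step: -49.7 kcal/mol less 8.0 kcal/mol gives -57.7 kcal/mol; the calculation at B3LYP-D3(BJ)/def2-SVP has -57.1 kcal/mol; the two values lie 0.6 kcal/mol apart, inside the margin.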